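`[F:5][C:8][F:2].CC(C)(C1CCC1)[C:1]#[CH:9]`

Two bonds to make, C8-C9 and C8-C1, and both end on the same carbene carbon: `[F:5][C:8][F:2].CC(C)(C1CCC1)[C:1]#[CH:9]>>CC(C)(C1CCC1)[C:1]1=[CH:9][C@@:8]1([F:5])[F:2]`. As drawn, from left to right, this step is an addition of a singlet carbene to an alkyne (a cyclopropene forms). Start with the carbene, `[F:5][C:8][F:2]`, which is difluorocarbene: C8 carries F5 and F2 and no other atom, and it is neutral as drawn. The alkyne `[CH:9]#[C:1]C(C)(C)C1CCC1` is terminal, so C9 carries one hydrogen. C1 is bonded to a quaternary carbon, which holds two methyl groups and a cyclobutyl group, a four-membered carbon ring joined through one of its ring carbons. Note to self: nothing is drawn as breaking; C9-C1 is drawn triple on the left and double on the right. New in the product is a three-membered ring of C1, C9 and C8, a cyclopropene: C8 is now a ring carbon bearing F5 and F2, C9 a ring carbon bearing its hydrogen, and C1 a ring carbon bearing the quaternary carbon. Both barriers are electronic energies in the gas phase, counted from the separated molecules, on geometries from B3LYP-D3(BJ)/def2-SVP. From B3LYP-D3(BJ)/def2-SVP to ωB97M-V/def2-TZVP this step's barrier goes from 5.5 kcal/mol to 12.3 kcal/mol: by +6.8 kcal/mol. The class's own record, 82 steps computed alike: a median move of +6.8 kcal/mol, eight of ten from +5.7 kcal/mol to +7.5 kcal/mol: this step lies inside that span. The barrier at ωB97M-V/def2-TZVP of a next step computed alike is estimated by its barrier at B3LYP-D3(BJ)/def2-SVP with the class's median added, give or take 1.1 kcal/mol: it held in eight of ten or more of these steps. If nothing is added, this step's barrier at B3LYP-D3(BJ)/def2-SVP is 6.8 kcal/mol off the one at ωB97M-V/def2-TZVP; adding the median gives 12.3 kcal/mol and leaves 0.0 kcal/mol: within the allowance. This step is itself among the 82 steps counted.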